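Start with what sits on and next to the reacting atoms in this reaction: `CCOC(=O)[C:11]1=[CH:6][C@H:2]2[CH2:8][CH2:5][C@@H:3]1[C:7](C#N)=[C:10]2C#N>>CCOC(=O)[c:11]1[cH:6][cH:2][c:10](C#N)[c:7](C#N)[cH:3]1.[CH2:8]=[CH2:5]`. As drawn, from left to right, this step is a retro-Diels-Alder loss of an alkene from a bicyclooctadiene to an arene.

The reactant `CCOC(=O)[C:11]1=[CH:6][C@H:2]2[CH2:8][CH2:5][C@@H:3]1[C:7](C#N)=[C:10]2C#N` has two bridgehead carbons, C2 and C3, each bearing one hydrogen, and three bridges of two carbons run between them. One bridge is the double bond C6-C11: C11 carries the ethyl ester group and is bonded to C3, while C6 carries a hydrogen and is bonded to C2. The second bridge is the double bond C7-C10, with a cyano group on each carbon: C7 is bonded to C3 and C10 to C2. The third bridge is made of two methylene carbons, C8 on C2 and C5 on C3, and it bears no substituent at all.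

Read from the bridgeheads, the two ends differ as drawn. C3 has the ester-bearing C11 on one side and the cyano-bearing C7 on the other. C2 has the cyano-bearing C10 on one side and C6, with its hydrogen, on the other. The ester group therefore stands one atom away from C3 and two atoms away from C2, and each cyano group stands one atom away from a bridgehead.

Two bonds break, C2-C8 and C3-C5, and this releases the methylene bridge from the bicycle. C5-C8 rises to a double bond, which gives the ethene `C=C`. In the remaining six carbons, C2-C6, C2-C10, C3-C7 and C3-C11 gain double-bond character, while C6-C11 and C7-C10, double as drawn, lose double-bond character.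

New in `CCOC(=O)[c:11]1[cH:6][cH:2][c:10](C#N)[c:7](C#N)[cH:3]1` is the six-membered arene ring, and C2 and C3 now bear a ring hydrogen and no methylene carbon.

B3LYP-D3(BJ)/def2-SVP for energies, geometries and harmonic frequencies alike, an ideal gas at 298.15 K and 1 atm; in this class one molecule passes through the saddle point, and barriers count from the reactant at its lowest located minimum. Added here are the changes in zero-point energy and thermal enthalpy and the entropy term, which is minus the temperature times the change in entropy. In electronic energy 30.5 kcal/mol, in free energy 27.5 kcal/mol: this reaction's correction comes to -3.0 kcal/mol. By itself the entropy term is -0.4 kcal/mol: on one molecule's way to the saddle point, translation and nearly all rotation stay as they were. 113 reactions of the class are counted: their median correction is -3.0 kcal/mol, and four of five run from -3.4 kcal/mol to -2.7 kcal/mol; here it lies inside that range. A margin of 0.4 kcal/mol around the electronic barrier less 3.0 kcal/mol took in at least four in five of these reactions: keep it for a further reaction. Here: 27.5 kcal/mol with the median correction, 27.5 kcal/mol by the calculation: 0.0 kcal/mol apart, inside the margin.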